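`C[C:7](C)=[CH:6][CH2:9][O:3][S@:2](=O)C#N`

Two bonds have to change: C7-S2 must be made and C9-O3 must be broken, as drawn in `C[C:7](C)=[CH:6][CH2:9][O:3][S@:2](=O)C#N>>C[C:7](C)([CH:6]=[CH2:9])[S@@:2](=O)(C#N)=[O:3]`. The step drawn here, read from left to right, is a [2,3] rearrangement of an allyl sulfinate to an allyl sulfone. The starting material is an ester at sulfur: S2 carries a doubly bonded oxygen, a cyano group and O3, and O3 links it to the methylene carbon C9. C9 is joined to C6, a carbon with one hydrogen, and C6 is double-bonded to C7, which carries two methyl groups. The product is an isomer of this ester, a sulfone: S2 bears two doubly bonded oxygens, one of them O3, along with the cyano group and C7. In the product, C7 is bonded to two methyl groups, C6 and S2, and has no hydrogen. C6 is double-bonded to C9, which is now a terminal methylene end. The new bond C7-S2 ties sulfur to the carbon with the two methyl groups, and C9-O3, the bond that is lost, lay at the methylene carbon. C6-C9 rises to a double bond, C7-C6 drops to a single bond, and O3-S2 rises to a double bond. At the transition state the reacting atoms S2, O3, C9, C6 and C7 form a ring of five atoms. Only the level of the energy changes: the geometries are those of B3LYP-D3(BJ)/def2-SVP; each reaction energy is taken between the reactant and the product, each at its lowest located minimum; all energies are electronic energies in the gas phase. This step's reaction energy reads 8.6 kcal/mol at B3LYP-D3(BJ)/def2-SVP and -4.6 kcal/mol at ωB97M-V/def2-TZVP, a shift of -13.2 kcal/mol; the two levels give the reaction energy opposite signs. Among the 97 steps counted for this class, shifts run from -15.5 kcal/mol to -13.5 kcal/mol in eight cases of ten, with a median of -14.6 kcal/mol; this step, one of those counted, lies over that span. With a further step of this class in hand, its reaction energy at B3LYP-D3(BJ)/def2-SVP less 14.6 kcal/mol stands for the one at ωB97M-V/def2-TZVP, with a margin of 1.1 kcal/mol (how far the span above reaches from its median); the margin tells how well the one level can stand in for the other in this class, not how accurate either is. Worked on this step, 8.6 kcal/mol less 14.6 kcal/mol makes -6.0 kcal/mol, where ωB97M-V/def2-TZVP gives -4.6 kcal/mol; the difference, 1.4 kcal/mol, is outside the margin.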